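As drawn, `[CH:6]#[N+:8][S-:3].c1coc([C:9]#[N:1])n1>>c1coc(-[c:9]2[s:3][n:8][cH:6][n:1]2)n1` puts a lone hydrogen on C6 and an oxazole ring on C9, and these are the only groups on the reacting atoms. The step drawn here, read from left to right, is a 1,3-dipolar cycloaddition of a nitrile sulfide to a nitrile.

The nitrile sulfide `[CH:6]#[N+:8][S-:3]` is an open chain of three heavy atoms, C6, N8 and S3 in that sequence. C6 is joined to N8 by a triple bond as drawn, and N8 carries a formal positive charge. S3 stands at the other end of the chain, carries a formal negative charge and is bonded to N8 alone.

Its partner `[N:1]#[C:9]c1ncco1` consists of a cyano group on an oxazole ring. C9 is the cyano carbon, triple-bonded to N1, and N1 is a terminal atom with no substituent. The oxazole ring has five members, among them one oxygen and one nitrogen, and the ring carbon that bears C9 stands between these two heteroatoms. No bond of that ring is among those that change.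

Two bonds form, and the two ends of the chain meet the two atoms of the cyano group: C6-N1 joins carbon to nitrogen, and S3-C9 joins sulfur to carbon. Neither triple bond breaks outright. C6-N8 and N1-C9 are drawn as triple bonds among the reactants and as ring bonds in the product. The bond between S3 and N8 is present on both sides.

The product `c1coc(-[c:9]2[n:1][cH:6][n:8][s:3]2)n1` holds a new five-membered ring of S3, N8, C6, N1 and C9, joined through C9 to the oxazole ring.

In this class two molecules meet at the saddle point; level, geometries and harmonic frequencies: B3LYP-D3(BJ)/def2-SVP, gas phase; both barriers count from the separated molecules. The energy that vibrations keep at absolute zero, the zero-point energy, differs between starting point and saddle point: that difference is added. 2.9 kcal/mol in electronic energy, 4.1 kcal/mol with zero-point energy: a correction of +1.2 kcal/mol. Four in five of 30 counted reactions of the class show a correction from +0.6 kcal/mol to +1.3 kcal/mol, median +0.9 kcal/mol. What to try on a further reaction of the class: add 0.9 kcal/mol, allow a margin of 0.4 kcal/mol; at least four cases in five stayed inside that. This reaction's own sum, 3.8 kcal/mol, misses the computed 4.1 kcal/mol by 0.3 kcal/mol: inside the margin.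

How often such an estimate holds was counted on some computed cases of the class; for further cases it may hold less often.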